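The bonds at stake in `CO[C@H:5]([CH:2]=[CH2:3])[C@H:4](OC)[CH:7]=[CH2:1]>>CO/[CH:5]=[CH:2]/[CH2:3][CH2:1]/[CH:7]=[CH:4]\OC` are C3-C1, which forms, and C5-C4, which breaks. What else has to change? Read the drawing atom by atom. C5 carries a methoxy group and is bonded to C2, and C3-C2 is a double bond in the reactant; C4 carries the other methoxy group and is bonded to C7, and C7-C1 is likewise double. In the product C2-C5 rises to a double bond and C3-C2 drops to a single bond; on the other side C4-C7 rises to a double bond and C7-C1 drops to a single bond. Each methoxy group stays on its carbon. As drawn, from left to right, this step is a Cope rearrangement.

A careful reader asks what a barrier for this step stands on. The answer begins with the structures. The saddle point and the minima on both sides were optimised at B3LYP-D3(BJ)/def2-SVP in gas phase, and at that saddle point the reacting atoms form a ring of six atoms, in the boat shape. Each other level enters as a single point on those structures: B3LYP-D3(BJ)/6-31G(d), M06-2X/6-31G(d) and ωB97X-D/def2-SVP. Two questions stay open. How far does the barrier depend on the level? And how far does the reaction energy depend on it? One convention has to stand before any energy: unless something else is named, barriers are counted from the reactant at its lowest located minimum and given in electronic energy, in the gas phase, at B3LYP-D3(BJ)/def2-SVP.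

Each level is now held against the geometry's own, beginning with the one whose name differs in the basis set alone. Set against B3LYP-D3(BJ)/def2-SVP, B3LYP-D3(BJ)/6-31G(d)//B3LYP-D3(BJ)/def2-SVP moves the barrier, counted from the reactant at its lowest located minimum, by 1.0 kcal/mol: the two values count as about the same; both barriers are in electronic energy in the gas phase. The next level has another functional in its name and keeps that basis set. Set against B3LYP-D3(BJ)/def2-SVP, M06-2X/6-31G(d)//B3LYP-D3(BJ)/def2-SVP raises the barrier, counted from the reactant at its lowest located minimum, by 8.1 kcal/mol; both barriers are in electronic energy in the gas phase. The last level has the basis set of the geometry's own level and a third functional in its name. Set against B3LYP-D3(BJ)/def2-SVP, ωB97X-D/def2-SVP//B3LYP-D3(BJ)/def2-SVP raises the barrier, counted from the reactant at its lowest located minimum, by 8.6 kcal/mol; both barriers are in electronic energy in the gas phase.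

A shift is a difference, and a sceptic also wants the heights themselves. The starting value is a barrier of 33.7 kcal/mol in electronic energy above the reactant at its lowest located minimum at B3LYP-D3(BJ)/def2-SVP in the gas phase. For the first single point the calculation finds a barrier of 34.7 kcal/mol in electronic energy above the reactant at its lowest located minimum at B3LYP-D3(BJ)/6-31G(d)//B3LYP-D3(BJ)/def2-SVP in the gas phase. The second single point comes to a barrier of 41.8 kcal/mol in electronic energy above the reactant at its lowest located minimum at M06-2X/6-31G(d)//B3LYP-D3(BJ)/def2-SVP in the gas phase. The third stands at a barrier of 42.3 kcal/mol in electronic energy above the reactant at its lowest located minimum at ωB97X-D/def2-SVP//B3LYP-D3(BJ)/def2-SVP in the gas phase.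

What remains is the far end of the step: how does the product stand against the reactant? The levels answer in the same sequence. The starting value here is a reaction energy of -9.6 kcal/mol in electronic energy between the reactant and the product, each at its lowest located minimum at B3LYP-D3(BJ)/def2-SVP in the gas phase. Next comes a reaction energy of -8.7 kcal/mol in electronic energy between the reactant and the product, each at its lowest located minimum at B3LYP-D3(BJ)/6-31G(d)//B3LYP-D3(BJ)/def2-SVP in the gas phase. The single point after it brings a reaction energy of -7.6 kcal/mol in electronic energy between the reactant and the product, each at its lowest located minimum at M06-2X/6-31G(d)//B3LYP-D3(BJ)/def2-SVP in the gas phase. The last entry is a reaction energy of -9.6 kcal/mol in electronic energy between the reactant and the product, each at its lowest located minimum at ωB97X-D/def2-SVP//B3LYP-D3(BJ)/def2-SVP in the gas phase.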